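Notes to self on the acyl swap in `CC(=O)C(C)C(N)C=O`. What the forecaster could see: the two drawn structures, the list of bonds that change, the method and the medium. What it could not see: any energy, any length, anything of the optimised saddle point.

The drawn structures first. In the labelled reactant `C[C:2](=O)[CH:3](C)[CH:5](N)[CH:8]=O`, C3 carries a methyl group and the acetyl carbon C2. Its neighbour C5 carries the amino group and the formyl carbon C8. In the product `C[C:2](=O)[CH:5](N)[CH:3](C)[CH:8]=O` the two carbonyl carbons have traded places. C3-C2 breaks and C5-C8 breaks. C5-C2 forms and C3-C8 forms. The reacting atoms C2, C3, C5 and C8 make up a ring of four atoms at the transition state.

Now the forecast, kept short. The forecaster pictured each carbonyl carbon sliding across to the neighbouring carbon while its partner slides the other way. It reasoned that such an exchange between purely saturated carbons would cost a great deal. The forecaster argued that the pi systems of the two migrating carbonyl carbons could take up electron density from the breaking bond while the new bond grows. It thought that the amino group would feed density into C5 during the exchange, and that the methyl group on the other carbon would help only mildly. The forecaster concluded that this help should ease the cost of the four-atom arrangement but could not remove it, so the barrier was still expected to be high. On the geometry, the forecaster reasoned that reactant and product should lie close in energy, since an acetyl and a formyl group merely swap positions. From that it inferred that the transition state should be central, with breaking and forming bonds of like length. It guessed a clearly stretched C3-C2, and it expected C3-C8 to be slightly shorter because it judged the formyl carbon to be the less encumbered of the two.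

On to the numbers, geometry before energy. The bond from C3 to the acetyl carbon starts as C3-C2 at 1.53 Å at the reactant end of the path. The optimised saddle point has C3-C2 at 1.70 Å at the transition state, and the forecast of 2.15 Å for C3-C2 was 0.45 Å too long. Next the bond from C3 to the formyl carbon: in the same structure I find C3-C8 at 1.65 Å. The forecast of 2.10 Å for C3-C8 was 0.45 Å too long. For reference, this bond ends as C3-C8 at 1.51 Å at the product end of the path. The other pair, for completeness, stands as C5-C2 at 1.74 Å at the transition state and C5-C8 at 1.70 Å. The frequency check on this structure yields a single imaginary frequency of 888i cm-1.

How far has each bond come at that point? A convention to keep in mind: the bond orders are of Wiberg's kind, in the IAO basis and the charges are IAO charges. For the two forming bonds, C5-C2 has made 58% of its change in bond order at the transition state, and C3-C8 has made 69% of its change in bond order. For the two breaking bonds, C5-C8 has made 38% of its change in bond order, and C3-C2 has made 36% of its change in bond order. Over the whole set, on average the four forming and breaking bonds stand at 50% of their change in bond order. Where the saddle point sits on the path: the blind forecast that the transition state would be central holds: the transition state is central.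

Last the energies. The convention for these: energies are given in electronic energy at B3LYP-D3(BJ)/def2-SVP in the gas phase, unless something else is named, and a barrier is counted from the minimum at the reactant end of the path. The two ends of the path are separated by a reaction energy of 0.5 kcal/mol in electronic energy between the minima at the two ends of the path at B3LYP-D3(BJ)/def2-SVP in the gas phase. The climb to the four-atom ring comes out as a 78.2 kcal/mol barrier in electronic energy above the minimum at the reactant end of the path at B3LYP-D3(BJ)/def2-SVP in the gas phase. The blind forecast of 52.0 kcal/mol for the barrier in electronic energy above the minimum at the reactant end of the path at B3LYP-D3(BJ)/def2-SVP in the gas phase was 26.2 kcal/mol too low.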